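`[N:7]1([C@@H:5](CC)c2ccc(cc2)[C@H](C)Nc2nc(cc(N)n2)N2C(C)(C)COC2=O)[CH2:2][CH2:1][N:3]([C:4](=O)[CH:8]=C)[CH2:9][CH2:6]1`

The molecule joins a piperazine ring to a benzene ring through one carbon, C5, which also carries an ethyl group. The far side of the benzene ring leads through a second branched carbon and an amine nitrogen to a pyrimidine ring, which bears an amino group and an oxazolidinone ring attached through its nitrogen. The other piperazine nitrogen, N3, carries an acryloyl group through C4. Its drawing is `[N:7]1([C@@H:5](CC)c2ccc(cc2)[C@H](C)Nc2nc(cc(N)n2)N2C(C)(C)COC2=O)[CH2:2][CH2:1][N:3]([C:4](=O)[CH:8]=C)[CH2:9][CH2:6]1`. The moving part is the piperazine ring itself, the chain C9-C6-N7-C2-C1-N3 closed by the bond from N3 to C9. N3 and N7 face each other across the ring, with C1-C2 and C6-C9 as the two carbon bridges. The step is a piperazine ring passing out of its chair. C5 on N7 is axial in the starting chair. The path starts from this chair, which need not be the lower one. The ring sets out as a chair and finishes as a twist-boat. A neural network potential named OrbMol v2 produced energies and coordinates.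

The forecaster judged the start to be already strained: the branched benzylic C5, with its ethyl group and aryl ring, pressed as an axial group against the axial hydrogens of the ring. That strain was not expected to survive in the twist-boat, where C5 could splay outward, and the net cost of leaving the chair was taken to shrink accordingly. N3 was read as an amide nitrogen, planar and conjugated with the carbonyl at C4, which flattened that end of the ring and removed one set of eclipsing, although planarity had to be kept throughout and the acryloyl group still pressed on the hydrogens of C1 and C9. N7, bearing a lone pair in place of a hydrogen, was thought to have fewer eclipsing contacts and to pyramidalize freely during the passage. Starting from a plain saturated ring, the forecaster then subtracted a share from both the barrier and the end point for the flattening and the relieved strain. The aryl, aminopyrimidine and oxazolidinone parts were treated as spectators.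

The calculation then followed the ring from the chair to the twist-boat. Barriers count from the starting minimum, as gas-phase electronic energy, if nothing else is said. The ring departs through a saddle point 4.7 kcal/mol above the start in electronic energy. The path was traced from a single initial conformer. On the barrier in electronic energy the forecaster offered 8.0 kcal/mol, which is 3.3 kcal/mol too high. Thermal terms give 5.5 kcal/mol as the free energy of activation at 298 K (low modes after Grimme). The step ends 1.8 kcal/mol above its start in electronic energy. On the end minus the start in electronic energy the forecaster named 3.0 kcal/mol, which is 1.2 kcal/mol too high. In free energy at 298 K the end lies at 2.2 kcal/mol against the start. The twist-boat sits behind a barrier of 2.9 kcal/mol in electronic energy for the way back. The potential was built to copy ωB97M-V with def2-TZVPD. At the transition state the total pucker of the ring comes to 0.61 Å; it is 0.55 Å in the chair and 0.75 Å in the twist-boat. The departure from flat about C4-N3 is about 5° at the saddle point. The opposite chair lies beyond this step and was not computed.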